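`[N-:9]=[N+:7]=[O:5].C[C:1](C)=[CH:2]Oc1ccccc1`

Two bonds have to be made, O5-C2 and N9-C1, and the drawing shows the atoms they join: `[N-:9]=[N+:7]=[O:5].C[C:1](C)=[CH:2]Oc1ccccc1>>C[C:1]1(C)[N:9]=[N:7][O:5][C@H:2]1Oc1ccccc1`.

The step drawn here, read from left to right, is a 1,3-dipolar cycloaddition of nitrous oxide to an alkene.

What are the two molecules on the left? One is a chain of three atoms, N9, N7 and O5, drawn with a negative formal charge on N9 and a positive formal charge on N7. The other is an alkene, with its double bond between C1 and C2.

What sits at the two alkene carbons? C1 carries two methyl groups. C2 carries one hydrogen and a phenoxy group, attached through the phenoxy oxygen.

Which end of the chain joins which carbon? O5 closes onto C2, the carbon with the phenoxy group, and N9 closes onto C1, the carbon with the two methyl groups.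

What happens to the bonds already present? No pair of bonded atoms comes apart. O5-N7 drops to a single bond, and C2-C1 drops to a single bond.

What is the one molecule on the right? It is a five-membered ring of C1, N9, N7, O5 and C2, and it carries no formal charges. C2 is a stereocentre in this ring, drawn as a single configuration.

The two reaction energies told here are taken between the separate, relaxed molecules of the two sides, as the product side's energy less the reactant side's; in this class two molecules become one; geometries, harmonic frequencies and energies are all computed at B3LYP-D3(BJ)/def2-SVP in the gas phase. A correction of +3.1 kcal/mol leads from this step's reaction energy of -12.1 kcal/mol in electronic energy to -9.0 kcal/mol with zero-point energy. Joining two molecules into one turns part of their free motion into vibrations; each vibration holds zero-point energy even at absolute zero, and the product side carries more of that energy. Over all 22,029 computed steps in which two molecules become one, whatever their class, none larger than 28 non-hydrogen atoms, the corrections have their median at +4.5 kcal/mol; +3.4 kcal/mol to +5.6 kcal/mol holds four in five; so a step of no known class is estimated by its electronic reaction energy plus 4.5 kcal/mol, with 1.1 kcal/mol as the margin. That count is mostly of cycloadditions, though, and a whole class of any kind can lie outside its margin. For the 152 steps counted in this class alone the correction has a median of +3.0 kcal/mol and spans +2.5 kcal/mol to +3.4 kcal/mol in four cases of five; this step's own correction lies inside that range. The class's rule gives a further step's reaction energy with zero-point energy as its electronic reaction energy plus 3.0 kcal/mol, give or take 0.5 kcal/mol, as far as that range reaches from the median; neither margin says how accurate a reaction energy is at this level: each measures the spread of the correction. This step by the coarser rule: -7.6 kcal/mol, against -9.0 kcal/mol from the calculation, a gap of 1.4 kcal/mol, outside that rule's margin of 1.1 kcal/mol. By the class's median, -12.1 kcal/mol plus 3.0 kcal/mol, the estimate for this step is -9.1 kcal/mol: a gap of 0.1 kcal/mol to the computed -9.0 kcal/mol, inside the class's margin of 0.5 kcal/mol; of the two the class's rule lands nearer.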